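One bond to make and one to break in `C1CC([C:4]#[C:2][CH2:1][O:5][CH:9]=[CH2:7])C1>>C1CC([C:4]([CH2:7][CH:9]=[O:5])=[C:2]=[CH2:1])C1`: C7-C4 forms, O5-C1 breaks. The step drawn here, read from left to right, is a propargyl Claisen-type [3,3]-sigmatropic rearrangement to an allene.

The reactant, `[CH2:7]=[CH:9][O:5][CH2:1][C:2]#[C:4]C1CCC1`, is an ether, and its oxygen O5 holds two carbon arms. One arm is a vinyl group: C9 carries one hydrogen, is bonded to O5 and has a double bond to the terminal methylene carbon C7. The other arm is the propargyl part: the methylene carbon C1 is bonded to O5 and to C2, and C2 has a triple bond to C4. C4 carries the cyclobutyl group, a four-membered carbon ring joined through one of its carbons. That ring is the one substituent on the chain C7, C9, O5, C1, C2, C4, and C7 and C4 are the two ends of that chain. C7, C9 and C1 bear hydrogens and no other group; C2 bears nothing beyond its two chain neighbours.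

At the saddle point the reacting atoms form a ring of six atoms, with C7-C4 and O5-C1 as two of its edges. Four other bonds change order. C9-O5 rises to a double bond and C7-C9 drops to a single bond. C1-C2 rises to a double bond. C2-C4, a triple bond as drawn in the reactant, is a double bond as drawn in the product.

The product, `[CH2:1]=[C:2]=[C:4]([CH2:7][CH:9]=[O:5])C1CCC1`, has a new aldehyde at C9, with O5 as its oxygen, and a new allene running C4, C2, C1, with C2 as its central carbon. C4 now bears the cyclobutyl group and the methylene carbon C7, and C1 is a terminal methylene.

Both barriers are electronic energies in the gas phase, counted from the reactant at its lowest located minimum, on geometries from B3LYP-D3(BJ)/def2-SVP. At B3LYP/def2-SVP this step's barrier is 31.7 kcal/mol, at B3LYP-D3(BJ)/def2-SVP 27.9 kcal/mol: a move by -3.8 kcal/mol. Its class, 112 steps computed alike, has a median of -2.3 kcal/mol for that change, with eight of ten from -3.9 kcal/mol to -1.1 kcal/mol: this step lies inside that span. A next step of this class computed alike: its barrier at B3LYP/def2-SVP plus the class's median, give or take 1.6 kcal/mol, is what to expect at B3LYP-D3(BJ)/def2-SVP: it held in eight of ten or more of these steps. On this step itself 31.7 kcal/mol with the median added gives 29.4 kcal/mol, 1.5 kcal/mol from the 27.9 kcal/mol at B3LYP-D3(BJ)/def2-SVP: within that allowance; without the median added the miss is 3.8 kcal/mol; this step is one of the 112 steps counted.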